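Two bonds have to change in `C1CC([C:4](=[CH2:7])[CH2:8][N:3]=[N+:9]=[N-:2])C1>>C1CC([C:4]([CH2:7][N:2]=[N+:9]=[N-:3])=[CH2:8])C1`: N2-C7 forms and N3-C8 breaks. Let us read the left side of the board slowly. C4 carries a four-membered carbon ring and stands in a double bond to the methylene end C7. Its other neighbour, C8, holds the chain of three nitrogens, attached through N3, with N9 in the middle and N2 as the free end. On the right side, N2 is bonded to C7, N3 is the free end, and the double bond runs from C4 to C8. So C8-C4 rises to a double bond and C4-C7 drops to a single bond.

The step drawn here, read from left to right, is a [3,3]-sigmatropic shift of an allylic azide (Winstein rearrangement). The molecules on the two sides of this step are the same, though atoms have changed places: the step is degenerate.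

We now ask two things. How high is the saddle point on this path? And when we say the barrier, which number do we mean?

We fix our convention here: unless something else is named, barriers are counted from the reactant at its lowest located minimum and given in electronic energy, in the gas phase, at ωB97M-V/def2-TZVP//B3LYP-D3(BJ)/def2-SVP. On that footing the calculation gives a barrier that comes to 28.0 kcal/mol above the reactant at its lowest located minimum, in electronic energy at ωB97M-V/def2-TZVP//B3LYP-D3(BJ)/def2-SVP in the gas phase.

Now we walk through the kinds of energy, one at a time. With zero-point energy on the board we write a barrier that comes to 26.7 kcal/mol above the reactant at its lowest located minimum, in electronic energy with zero-point energy at ωB97M-V/def2-TZVP//B3LYP-D3(BJ)/def2-SVP in the gas phase. The enthalpy of activation is the heat taken up at constant pressure in going from the reactant to the saddle point, with zero-point and thermal motion counted in. For this saddle point we write a barrier that comes to 26.4 kcal/mol above the reactant at its lowest located minimum, in enthalpy at ωB97M-V/def2-TZVP//B3LYP-D3(BJ)/def2-SVP in the gas phase. Going from electronic energy to enthalpy at B3LYP-D3(BJ)/def2-SVP in the gas phase lowers the barrier, counted from the reactant at its lowest located minimum, by 1.6 kcal/mol. Free energy comes next, and here we have a barrier that comes to 27.5 kcal/mol above the reactant at its lowest located minimum, in free energy (harmonic, 1 atm) at ωB97M-V/def2-TZVP//B3LYP-D3(BJ)/def2-SVP in the gas phase. The low modes deserve their own line, and their treatment brings us a barrier that comes to 27.2 kcal/mol above the reactant at its lowest located minimum, in free energy (low modes after Grimme, 1 atm) at ωB97M-V/def2-TZVP//B3LYP-D3(BJ)/def2-SVP in the gas phase. Then comes the standard state, the last item on our list, where we read a barrier that comes to 27.5 kcal/mol above the reactant at its lowest located minimum, in free energy (harmonic, 1 M) at ωB97M-V/def2-TZVP//B3LYP-D3(BJ)/def2-SVP in the gas phase. Its partner with the treated low modes is a barrier that comes to 27.2 kcal/mol above the reactant at its lowest located minimum, in free energy (low modes after Grimme, 1 M) at ωB97M-V/def2-TZVP//B3LYP-D3(BJ)/def2-SVP in the gas phase.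

Every count so far has started from the reactant at its lowest located minimum. From where else can we count? The minimum at the reactant end of the path is a starting point of its own, and from there we find a barrier that comes to 28.0 kcal/mol above the minimum at the reactant end of the path, in electronic energy at ωB97M-V/def2-TZVP//B3LYP-D3(BJ)/def2-SVP in the gas phase.

Where does the step lead? The step shows a reaction energy that comes to 0.7 kcal/mol between the minima at the two ends of the path, in electronic energy at B3LYP-D3(BJ)/def2-SVP in the gas phase. It also shows a reaction energy that comes to 0.7 kcal/mol between the minima at the two ends of the path, in electronic energy at ωB97M-V/def2-TZVP//B3LYP-D3(BJ)/def2-SVP in the gas phase.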